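`[H]/[N:5]=[C:1](\C)CN(O)[C:6](=O)[CH3:2]`

Four atoms form the ring in which the bonds change: C1, N5, C6 and C2, labelled in `[H]/[N:5]=[C:1](\C)CN(O)[C:6](=O)[CH3:2]>>C[C:1]1([CH3:2])CN(O)[C:6](=O)[NH:5]1`. Trust no arrow; read the atoms. On the left, C1 carries a methyl group and a methylene group and is double-bonded to N5, which bears a hydrogen. The methylene group leads to a nitrogen that carries a hydroxy group, and that nitrogen is joined to the carbonyl carbon C6, which bears the methyl carbon C2. On the right, C1 holds two methyl groups, the methylene group and N5. The product has a ring of five atoms.

Count the neighbours by hand. C6 holds its oxygen, the hydroxy-bearing nitrogen and C2 on the left; it holds that oxygen, that nitrogen and N5 on the right. The hydroxy group stays on its nitrogen, and the hydrogen stays on N5.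

Two bonds form, C1-C2 and N5-C6. One breaks, C2-C6. C1-N5 drops to a single bond. So C2 changes partner, from C6 to C1. The path has a single stage.

Any number needs its terms. The level is B3LYP-D3(BJ)/def2-SVP in the gas phase and the energies are given in electronic energy, unless something else is named; a barrier is counted from the minimum at the reactant end of the path. By bond order is meant the Wiberg bond order in the IAO basis.

Where does the transition state lie? The transition state lies at 50% of the stretch of the path in which the bonds change. C2 is the atom to watch: it has one bond to lose and one to gain. How much of C2-C6 is left at that saddle point, and how much of N5-C6 and C1-C2 is there? 50% into the stretch of the path in which the bonds change, the electronic energy at B3LYP-D3(BJ)/def2-SVP in the gas phase stands at 83.4 kcal/mol above the minimum at the reactant end of the path; C1-C2 is 2.42 Å long (bond order 0.22), N5-C6 is 1.58 Å long (0.73), C2-C6 is 2.04 Å long (0.46).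

How high is the barrier, and what does a second level of theory make of it? The calculation gives a barrier in electronic energy above the minimum at the reactant end of the path at B3LYP-D3(BJ)/def2-SVP in the gas phase that comes to 83.4 kcal/mol. Beside it stands a barrier in electronic energy above the minimum at the reactant end of the path at ωB97M-V/def2-TZVP//B3LYP-D3(BJ)/def2-SVP in the gas phase that comes to 84.3 kcal/mol.

How far have the bond changes come at the transition state? Judged by how far the bond changes have come at the transition state, 46% on average (under 40% early, over 60% late), the transition state is central; the per cent of the stretch says where it lies on the way, which is another measure.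

Turn to C1 and C2 further on. How long is C1-C2 there, and what is left of C2-C6? 98% into the stretch of the path in which the bonds change, the electronic energy at B3LYP-D3(BJ)/def2-SVP in the gas phase stands at 14.4 kcal/mol above the minimum at the reactant end of the path; C1-C2 is 1.77 Å long (bond order 0.94), N5-C6 is 1.42 Å long (1.04), C2-C6 is 2.50 Å long (0.01). Take care: at 98% of that stretch the path is not yet at its end: the energy there lies 32.0 kcal/mol above the minimum at the product end of the path. Last comes a reaction energy in electronic energy between the minima at the two ends of the path at B3LYP-D3(BJ)/def2-SVP in the gas phase that comes to -17.6 kcal/mol.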